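Look at the reacting atoms in `N#Cc1cccc([C:2]#[CH:8])c1.C[S:4][OH:7]>>C[S@:4](/[CH:8]=[CH:2]/c1cccc(C#N)c1)=[O:7]`. C8 is the end carbon of the alkyne and carries one hydrogen. C2 is the inner alkyne carbon and carries the benzene ring, which has a cyano group in the meta position. On the other partner, S4 carries a methyl group and O7, and H7 sits on O7. From the drawing, two bonds form, C2-H7 and C8-S4, and O7-H7 breaks. Sulfur ends up on the end carbon, the hydrogen ends up on the inner carbon, and the oxygen stays on sulfur. As drawn, from left to right, this step is a syn addition of a sulfenic acid to an alkyne over five centres, giving the vinyl sulfoxide.

A chemist planning this step asks for one number. How high is the barrier? And which barrier is meant: when one saddle point is quoted in different kinds of energy, where does each one land?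

Unless something else is named, an energy here is an electronic energy at ωB97M-V/def2-TZVP on geometries from B3LYP-D3(BJ)/def2-SVP in the gas phase and a barrier is counted from the separated molecules. Starting from that bare number, the calculation gives a barrier of 14.1 kcal/mol at ωB97M-V/def2-TZVP//B3LYP-D3(BJ)/def2-SVP in the gas phase, in electronic energy, above the separated molecules. Zero-point energy is the next term, and with it the step shows a barrier of 13.0 kcal/mol at ωB97M-V/def2-TZVP//B3LYP-D3(BJ)/def2-SVP in the gas phase, in electronic energy with zero-point energy, above the separated molecules. Enthalpy comes after that, with a barrier of 12.5 kcal/mol at ωB97M-V/def2-TZVP//B3LYP-D3(BJ)/def2-SVP in the gas phase, in enthalpy, above the separated molecules. Free energy is the next stop, where the saddle point has a barrier of 24.3 kcal/mol at ωB97M-V/def2-TZVP//B3LYP-D3(BJ)/def2-SVP in the gas phase, in free energy (harmonic, 1 atm), above the separated molecules. Changing how the low modes are handled brings a barrier of 25.7 kcal/mol at ωB97M-V/def2-TZVP//B3LYP-D3(BJ)/def2-SVP in the gas phase, in free energy (low modes after Grimme, 1 atm), above the separated molecules.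

Every one of these numbers belongs to the same saddle point. One choice remains. For dissolved molecules, the standard state of a free energy is the fixed concentration at which each species is counted. With that choice changed, the step has a barrier of 22.4 kcal/mol at ωB97M-V/def2-TZVP//B3LYP-D3(BJ)/def2-SVP in the gas phase, in free energy (harmonic, 1 M), above the separated molecules. Handling the low modes the other way again, the calculation reports a barrier of 23.8 kcal/mol at ωB97M-V/def2-TZVP//B3LYP-D3(BJ)/def2-SVP in the gas phase, in free energy (low modes after Grimme, 1 M), above the separated molecules.

That leaves where the step leads, which is the vinyl sulfoxide. The step has a -25.6 kcal/mol reaction energy at ωB97M-V/def2-TZVP//B3LYP-D3(BJ)/def2-SVP in the gas phase, in electronic energy, between the minima at the two ends of the path. The same step shows a -17.2 kcal/mol reaction energy at B3LYP-D3(BJ)/def2-SVP in the gas phase, in electronic energy, between the minima at the two ends of the path.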